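Which groups sit on or next to the reacting atoms of `C[N+:3](C)([O-:7])[CH2:1]/[CH:4]=[CH:8]/c1ccc(F)cc1>>C[N:3](C)[O:7][C@H:8](c1ccc(F)cc1)[CH:4]=[CH2:1]`?

As drawn, from left to right, this step is a [2,3]-Meisenheimer rearrangement of an allylic amine oxide.

On the left stands one molecule, a dimethylamine oxide with an allylic chain on nitrogen. N3 carries a formal positive charge and O7 a formal negative charge. C1 is the methylene carbon of the chain and is bonded to N3. C4 and C8 are the two carbons of the chain's double bond, drawn trans. C8 bears a phenyl ring with a fluorine para to the chain, and C4 bears a single hydrogen.

What stands on the right? It is again one molecule, now an uncharged hydroxylamine ether with a dimethylamino group on O7. C8 is a stereocentre there, drawn with one configuration. C1 has become the methylene end of a terminal vinyl group.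

Which bonds are new, and which are gone? C8-O7 forms, joining the oxygen to the carbon that bears the aryl ring. C1-N3 breaks, which parts the chain from nitrogen at its other end.

What becomes of the carbon chain between those two atoms? C8-C4 drops to a single bond. C4-C1 rises to a double bond.

The class is one in which one molecule becomes another; for both reaction energies the reactant side's energy is taken off the product side's: a difference between the reactant and the product, each at its lowest located minimum; the geometries, the harmonic frequencies and the energies all come from one level, B3LYP-D3(BJ)/def2-SVP in the gas phase; 298.15 K, every species an ideal gas at 1 atm; the entropy term means minus the temperature times the entropy of the product side less that of the reactant side, so lost entropy shows as a plus.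

The correction of this step is -2.1 kcal/mol: its reaction energy is -12.4 kcal/mol in electronic energy and -14.5 kcal/mol in free energy.

By itself the entropy term is -1.5 kcal/mol: no molecule is gained or lost, so almost none of the free motion becomes vibration, or vibration free motion; the remaining -0.6 kcal/mol of the correction comes from zero-point energy and thermal enthalpy.

For the 17,607 computed steps of whatever class in which one molecule becomes another, the largest with 26 non-hydrogen atoms, the corrections have +0.1 kcal/mol as their median, and four in five of them lie from -1.6 kcal/mol to +3.1 kcal/mol; for any such step of a class not counted here the rule by the count of molecules lets the electronic reaction energy stand as the estimate; margin 3.0 kcal/mol.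

In this one class 91 steps are counted: median correction -1.8 kcal/mol, four fifths of them between -2.5 kcal/mol and -1.0 kcal/mol; this step's own correction lies inside that range.

The class's own rule puts the reaction energy in free energy of a further step of the class at its electronic reaction energy less 1.8 kcal/mol, margin 0.8 kcal/mol, that range's farthest reach from its median, which covers at least four in five of the counted steps; such a margin covers the correction alone and says nothing of how accurate either reaction energy is.

Worked on this step, the rule by the count of molecules keeps -12.4 kcal/mol; the calculation has -14.5 kcal/mol; the two lie 2.1 kcal/mol apart, inside the count's margin of 3.0 kcal/mol.

The class's rule on this step: -12.4 kcal/mol less 1.8 kcal/mol gives -14.2 kcal/mol, which lies 0.3 kcal/mol from the computed -14.5 kcal/mol, inside the class's margin of 0.8 kcal/mol; the nearer estimate is the class's.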